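How high is the barrier when this aryl methyl ketone meets this ruthenium complex? Start with the step itself: `C[C:2](c1cc(C2CCCCC2)ccc1C1CCCCC1)=[O:1].[RuH:6]<-1<-2<-3<-4<-5<-6(<-[cH]7[cH]5[cH]4[cH]3[cH]2[cH]71)[O]CC[NH:3]6C>>C[C@@H:2](c1cc(C2CCCCC2)ccc1C1CCCCC1)[OH:1].[Ru:6]1<-2<-3<-4<-5<-6([N:3](C)CC[O]1)<-[cH]1[cH]2[cH]6[cH]5[cH]3[cH]14`. The step is a transfer of two hydrogens, one from ruthenium and one from nitrogen, to a carbonyl group. By the drawing, C2-H6 and O1-H3 form while Ru6-H6 and N3-H3 break. The origin of the energies and structures is OrbMol v2, which is a neural network potential. At the start Ru6 carries benzene and an amino alkoxide. In that complex H6 sits directly on Ru6, and N3 is bonded to Ru6 and carries H3 and a methyl group. An ethylene bridge links N3 to the alkoxide oxygen, which is also bonded to Ru6, and that closes a chelate ring around the metal. On the other partner, O1 is the carbonyl oxygen on C2, and C2 also carries a methyl group and an aromatic ring. That ring has a cyclohexyl group on the carbon beside the one bonded to C2, and a second cyclohexyl group further round. The two drawn molecules lie together as a single complex at the start and at the end.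

The forecaster was given the drawing, the kind of step, the method and a note on the starting form, but no number. The forecaster reasoned that the neutral benzene ring filled much of the coordination sphere and left ruthenium electron-rich, which made H6 strongly hydridic. It judged that the amino alkoxide held H3 in position as an acidic partner, with O1 accepting H3 while C2 accepted H6, in a concerted but uneven transfer. It expected the hydride to lead, with O1 first hydrogen-bonded to H3 and the proton finishing its shift late or just after the saddle point. It reasoned that the cyclohexyl group beside the acetyl group turned the aromatic ring out of the carbonyl plane, cost some conjugation and made C2 more electrophilic, while the same bulk near benzene brought both attractive contact and crowding. It judged that these effects roughly cancelled and, taking the start as a hydrogen-bonded encounter minimum, it expected a modest barrier. For the energy change, it weighed the trade of a carbon-oxygen pi bond for new bonds to hydrogen against the loss of hydride and proton, which left an unsaturated amido species, helped by donation from nitrogen and alkoxide and by an alcohol still hydrogen-bonded to it, and it judged the balance slightly uphill. It expected the saddle point to be early for the carbon side, with H6 still far from C2 and only moderately stretched away from Ru6.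

Now the calculation. OrbMol v2 imitates ωB97M-V/def2-TZVPD; a small network trained at that level on similar steps corrected the electronic energies. Zero-point energy is left out of the electronic energies, and a hydrogen moves in this step. Energies are gas-phase electronic energy, measured from the starting form. The step costs a climb of 16.2 kcal/mol to the saddle point. The start is one located arrangement of the partners, in one conformer, which need not be the lowest. The end lies 2.0 kcal/mol above the start, leaving a return barrier of 14.2 kcal/mol. For the barrier the forecast came to 10.0 kcal/mol, 6.2 kcal/mol too low. The forecast of 1.0 kcal/mol for the end minus the start lay 1.0 kcal/mol too low.

Then the geometry. C2-H6 measures 1.24 Å in the transition state, and Ru6-H6 comes to 1.96 Å at the transition state. For C2-H6 in the transition structure the forecast was 1.52 Å, 0.28 Å too long, and for Ru6-H6 in the transition structure the guess came to 1.75 Å, 0.21 Å too short. N3-H3 reads 1.09 Å in the transition structure, and O1-H3 measures 1.50 Å at the saddle. The hydride still bridges metal and carbon at the saddle point, nearer to carbon, while the proton is on the move. O1-C2 stands at 1.31 Å in the transition state, and Ru6-N3 is 2.12 Å in the transition structure. The angle Ru6-H6-C2 measures 146° in the transition state, and the angle N3-H3-O1 measures 166° in the transition structure. No bond lengths are given for the start and the end, as too few were checked.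

Last, the limits to keep in mind. The aromatic ring on C2 faces the ring ligand of Ru6, and the opposite arrangement was not computed. The path runs through to the alcohol, and it is less sure that no ion pair, with the hydride alone moved, lies on the way behind a saddle point of its own. Only this step of the cycle was computed.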